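`CO/[CH:8]=[CH:7]/[CH:2]=[CH:4]/C.N#C[C:5]#[CH:6]`

The bonds to be made are C4-C6 and C8-C5, and those to be reduced in order lie along the diene chain and in the alkyne, in this reaction as drawn: `CO/[CH:8]=[CH:7]/[CH:2]=[CH:4]/C.N#C[C:5]#[CH:6]>>CO[C@@H:8]1[CH:7]=[CH:2][C@H:4](C)[CH:6]=[C:5]1C#N`. As drawn, from left to right, this step is a Diels-Alder reaction with an alkyne as the dienophile.

The left-hand molecule is an open chain whose reacting carbons run C8, C7, C2, C4, with double bonds at C7-C8 and C4-C2 and a single bond at C2-C7. At its two ends, C8 carries a methoxy group and one hydrogen, and C4 carries a methyl group and one hydrogen. The right-hand molecule is cyanoacetylene: C6 is the terminal alkyne carbon with its one hydrogen, C5 carries the cyano group, and C6-C5 is the triple bond. The product side holds a single molecule, a six-membered carbocycle whose ring atoms in sequence are C8, C7, C2, C4, C6 and C5. C4-C6 and C8-C5 are the new bonds. C7-C8 drops to a single bond, and C4-C2 drops to a single bond. C2-C7 rises to a double bond. C6-C5 drops to a double bond. C8 and C4 are stereocentres in the product, with the configurations as drawn.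

Electronic energies in the gas phase are used throughout; both levels are run on one set of geometries, from B3LYP-D3(BJ)/def2-SVP; a reaction energy is the difference between the separate, relaxed molecules of the two sides. The reaction energy of this step is -50.2 kcal/mol at B3LYP/def2-SVP, -59.2 kcal/mol at B3LYP-D3(BJ)/def2-SVP: a shift of -9.0 kcal/mol. Among the 121 steps counted for this class, the median shift is -8.6 kcal/mol, with eight of ten between -10.8 kcal/mol and -6.9 kcal/mol; among those counted, this step lies inside that span. Given a further step of the class, the estimate of the reaction energy at B3LYP-D3(BJ)/def2-SVP is the value at B3LYP/def2-SVP less 8.6 kcal/mol; the margin is 2.2 kcal/mol (how far the span above reaches from its median); the margin tells how well the one level can stand in for the other in this class, not how accurate either is. On this step: -50.2 kcal/mol less 8.6 kcal/mol gives -58.8 kcal/mol, against -59.2 kcal/mol at B3LYP-D3(BJ)/def2-SVP; the difference, 0.4 kcal/mol, is inside the margin.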